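Two molecules stand at the start of both paths. One is `N#CC[C:9]#[N+:5][S-:8]`: a cyano group, a methylene carbon, then C9, triply bonded to N5, with S8 on N5 at the end of the chain. N5 bears a formal positive charge and S8 a formal negative one. The other is `c1csc([CH:1]=[O:7])c1`: a thiophene ring bearing an aldehyde carbon, C1, doubly bonded to O7. The dipole has C9 and S8 as its two ends, and the aldehyde offers C1 and O7. Two pairings of these four atoms are open.

One pairing is drawn `N#CC[C:9]#[N+:5][S-:8].c1csc([CH:1]=[O:7])c1>>N#CC[C:9]1=[N:5][S:8][C@H:1](c2cccs2)[O:7]1`. Here C9-O7 forms and S8-C1 forms. This is the carbon to dipole sulfur path. Its product, `N#CCC1=NS[C@H](c2cccs2)O1`, holds a new five-membered ring, with the sulfur and the ring oxygen both bonded to the carbon that bears the thiophene.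

The other pairing is drawn `N#CC[C:9]#[N+:5][S-:8].c1csc([CH:1]=[O:7])c1>>N#CC[C:9]1=[N:5][S:8][O:7][C@@H:1]1c1cccs1`. The carbon to dipole carbon path: this way round is one of two ways in which these two partners could add; calculation alone does not settle which way such partners take in an experiment. Here the ends swap partners: C9-C1 forms and S8-O7 forms. The product, `N#CC[C:9]1=[N:5][S:8][O:7][C@@H:1]1c1cccs1`, also holds a new five-membered ring, this time with the sulfur and the oxygen bonded to each other. Both products draw C9-N5 as a double bond and the bond between C1 and O7 as a single bond.

Three questions are open. What do the two transition states look like? How high does each one lie? And in what do they differ?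

Take the carbon to dipole sulfur path and its two new bonds. Charges are IAO charges and bond orders are Wiberg bond orders in the IAO basis, at B3LYP-D3(BJ)/def2-SVP. The optimised structure has lengths of 1.89 Å for C9-O7 and 2.73 Å for S8-C1 at the transition state of the carbon to dipole sulfur path. How do the two bonds stand to each other? In the calculation, C9-O7 and S8-C1 are about equally far along at the transition state of the carbon to dipole sulfur path. And where on its path does this structure stand? Here the transition state of the carbon to dipole sulfur path is early.

The other pairing gets the same look at its saddle point. The optimised structure has lengths of 1.96 Å for C9-C1 and 2.40 Å for S8-O7 at the transition state of the carbon to dipole carbon path. As for its place on the path, the transition state of the carbon to dipole carbon path is central.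

With both structures in hand, the next question is how high they lie. Unless something else is named, an energy here is an electronic energy at ωB97M-V/def2-TZVP on geometries from B3LYP-D3(BJ)/def2-SVP in the gas phase, and a barrier is counted from the separated molecules. Set side by side, from the carbon to dipole carbon path to the carbon to dipole sulfur path the barrier in electronic energy above the separated molecules at ωB97M-V/def2-TZVP//B3LYP-D3(BJ)/def2-SVP in the gas phase goes down by 13.1 kcal/mol, from 15.8 kcal/mol to 2.7 kcal/mol. The carbon to dipole sulfur path is favoured over the carbon to dipole carbon path, of the paths computed. On the energies of the geometry optimisations themselves, the barrier in electronic energy above the separated molecules at B3LYP-D3(BJ)/def2-SVP in the gas phase on the carbon to dipole sulfur path, -1.3 kcal/mol, is lower than that on the carbon to dipole carbon path, 11.8 kcal/mol.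

What of the products at the far end of each path? In the calculation, the reaction energy in electronic energy between the separate, relaxed molecules of the two sides at ωB97M-V/def2-TZVP//B3LYP-D3(BJ)/def2-SVP in the gas phase on the carbon to dipole carbon path, -28.4 kcal/mol, is higher than that on the carbon to dipole sulfur path, -42.4 kcal/mol.

That leaves the last question: in what do the two transition states differ electronically? Begin with C9, the carbon of the dipole that gains a new partner on both paths. Here the charge on C9 at the transition state of the carbon to dipole carbon path, 0.10 e, is more negative than that at the transition state of the carbon to dipole sulfur path, 0.22 e. The two aldehyde atoms come next. The carbon to dipole sulfur path has O7 with a charge of -0.42 e at the transition state of the carbon to dipole sulfur path and C1 with a charge of 0.18 e. The carbon to dipole carbon path has O7 with a charge of -0.45 e at the transition state of the carbon to dipole carbon path and C1 with a charge of 0.14 e. Now the other end of the dipole, S8, where the charge on S8 at the transition state of the carbon to dipole sulfur path, -0.03 e, is more negative than that at the transition state of the carbon to dipole carbon path, 0.28 e.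

Does the charge on S8 go along with the barrier in this pair?

In this pair the lower barrier in electronic energy above the separated molecules at ωB97M-V/def2-TZVP//B3LYP-D3(BJ)/def2-SVP in the gas phase goes with the more negative charge on S8 at the transition state.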